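Question: which bonds change in this step, what barrier does it have, and what does that say for a next step of its class? In `CC(C)(C)[C:11]1=[CH:9][C@:7]2(F)[C:8](=O)[O:6][C@H:10]1[CH:4]=[CH:1]2>>O=[C:8]=[O:6].CC(C)(C)[c:11]1[cH:10][cH:4][cH:1][c:7](F)[cH:9]1`, bridgehead C7 bears fluorine and the carbonyl carbon C8, while bridgehead C10 bears one hydrogen and the ring oxygen O6. As drawn, from left to right, this step is a retro-Diels-Alder loss of carbon dioxide from the bicyclic adduct of a 2-pyrone and an alkyne. Three bridges of two atoms each join C7 and C10: C9 and C11 with a double bond between them, C1 and C4 with another, and the ester unit of C8 and O6. C11, the neighbour of C10, carries the tert-butyl group, and C9, C1 and C4 carry one hydrogen each. Two bonds break, C7-C8 and C10-O6, and the ester bridge leaves as carbon dioxide, in which C8 is doubly bonded to both O6 and its carbonyl oxygen. C7, C9, C11, C10, C4 and C1 make up the new benzene ring, with fluorine on C7, the tert-butyl group on C11, and one hydrogen on each of the other four carbons. Electronic energies in the gas phase, barriers from the reactant at its lowest located minimum; both levels on geometries from B3LYP-D3(BJ)/def2-SVP. The barrier of this step: 19.6 kcal/mol at M06-2X/def2-TZVP; 19.3 kcal/mol at ωB97M-V/def2-TZVP; the move, -0.3 kcal/mol. Its class, 357 steps computed alike, has a median of -0.4 kcal/mol for that change, with eight of ten from -0.7 kcal/mol to -0.1 kcal/mol: this step lies inside that span. For a next step of this class computed alike, add the class's median to its barrier at M06-2X/def2-TZVP and allow 0.3 kcal/mol either way for the barrier at ωB97M-V/def2-TZVP: the sum lay that near in eight of ten or more of the steps counted. On this step itself the barrier at M06-2X/def2-TZVP lies 0.3 kcal/mol from the one at ωB97M-V/def2-TZVP; the median added brings it to 19.2 kcal/mol, 0.1 kcal/mol away: within the allowance. This step is one of the 357 steps counted.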